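Beside the moving bond sit four groups, and the drawing gives them all: `O=[N+]([c:5]1c(C(F)(F)F)n[nH:9][c:3]1-[c:1]1[cH:2]cc(F)c[c:4]1[F:8])[O-:7]`. Around C3-C1, N9 bears a hydrogen, C5 bears a nitro group, C2 bears a hydrogen and C4 bears a fluorine. The ring holding C3 is a pyrazole with two adjacent nitrogens, and a trifluoromethyl group sits on the carbon between C5 and the nitrogen that carries no hydrogen. The ring holding C1 is a benzene, and its second fluorine stands opposite C1, on the far side of that ring from the moving bond. The motion is a turn around the bond linking two aromatic rings, by way of the flat form. Start and end carry the same bonds, and the atoms of each ring travel together as a unit about C3-C1. OrbMol v2 (a neural network potential) supplied the energies and geometries.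

The drawing leaves several matters open. How far do the rings stand out of one plane before the turn, and how far after it? When the two edges pass, which atoms come nearest on the side of the nitro group, and which on the side of the hydrogen of N9? Does C3-C1 change its length along the way, and does the angle at C1 open as the rings pass? What does the passage cost, and do start and end differ in energy?

Take the shape at the three points first. In the flat form C5 lines up with C2, and N9 with C4. At the transition state the twist of one ring against the other comes to 8°; it is about 45° before the turn and about 50° after the turn. At the transition state the dihedral angle C5-C3-C1-C4 comes to -169°. Where C5 passes C2, the nearest approach is O7···H2 at 2.07 Å. On the edge where N9 faces C4, the closest contact at the transition state is H9···F8 at 1.97 Å. C3-C1 keeps the value 1.47 Å from start to end. The angle C3-C1-C4 is 121° before the turn, 122° at the saddle point and 120° after the turn. These lengths and angles complete the account of the geometry. The potential imitates ωB97M-V/def2-TZVPD. The energies follow, read along the same path from before the turn to after it. Barriers start from the first minimum, in gas-phase electronic energy, except where stated. The path makes a climb of 2.6 kcal/mol in electronic energy to the saddle point, and it gives 3.4 kcal/mol as the free energy of activation at 298 K (low modes treated after Grimme). The path started from one initial conformer. The walk then ends with the rings on the far side of the turn, joined as they were at the outset. End minus start comes to 0.1 kcal/mol in electronic energy, and the two count as level. In free energy at 298 K the end lies at -0.1 kcal/mol against the start. This account covers one passage of the two ring edges past each other. A second flat form, C5 beside C4, was left out.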